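Which bonds have to be made and broken in `CC(=O)[C:2]#[N+:9][O-:5].C1CC[C:4](=[S:8])C1>>CC(=O)[C:2]1=[N:9][O:5][C:4]2(CCCC2)[S:8]1`, and what stands at the reacting atoms on each side? As drawn, from left to right, this step is a 1,3-dipolar cycloaddition of a nitrile oxide to a thiocarbonyl group. The bonds to be made are C2-S8 and O5-C4, and both are new on the product side. No pair of atoms is parted. S8-C4, a double bond in the thione, drops to a single bond. C2-N9 is drawn triple on the left and double on the right. The left side holds two molecules. One is a nitrile oxide: C2 bears an acetyl group and is triply bonded to N9, which carries the positive formal charge and is bonded to O5, which carries the negative one. The other is cyclopentanethione, a ring of five carbons in which C4 is the atom doubly bonded to S8. The right side holds one molecule with no formal charges. Its new ring has five atoms: C2, N9, O5, C4 and S8. C4 stands in both rings, bonded to O5, to S8 and to two methylene carbons. One set of geometries, optimised at B3LYP-D3(BJ)/def2-SVP, serves both levels; electronic energies in the gas phase are used throughout; by reaction energy is meant the difference between the separate, relaxed molecules of the two sides. For this step the calculation gives a reaction energy of -46.8 kcal/mol at M06-2X/def2-TZVP and of -49.7 kcal/mol at ωB97M-V/def2-TZVP: a shift of -2.9 kcal/mol. Over 71 counted steps of this class, shifts run from -4.5 kcal/mol to -2.2 kcal/mol in eight cases of ten, with a median of -3.2 kcal/mol; among those counted, this step lies inside that span. For a further step of this class, the class's rule gives that step's reaction energy at ωB97M-V/def2-TZVP as the one at M06-2X/def2-TZVP less 3.2 kcal/mol, usually to within 1.3 kcal/mol (how far that span reaches from its median); such a margin covers the move from one level to the other and says nothing of the error left at the second. On this step: -46.8 kcal/mol less 3.2 kcal/mol gives -50.0 kcal/mol, against -49.7 kcal/mol at ωB97M-V/def2-TZVP; the two values lie 0.3 kcal/mol apart, inside the margin.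

How often such an estimate holds was counted on some computed cases of the class; for further cases it may hold less often.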